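`CC(=O)OC[c:9]1[cH:1][cH:8][c:3]([O:7][CH2:6][CH:2]=[CH2:13])[cH:4][cH:11]1`

Take a look at this reactant with me. What sits on the reacting atoms? O7 links the ring carbon C3 to an allyl chain: C6 is the methylene bound to O7, C2 is the middle carbon and C13 is the terminal alkene carbon. C8 is a ring carbon with one hydrogen, right next to C3. C9 stands opposite C3 in the ring and carries the acetoxymethyl group.

Here is the step as drawn: `CC(=O)OC[c:9]1[cH:1][cH:8][c:3]([O:7][CH2:6][CH:2]=[CH2:13])[cH:4][cH:11]1>>CC(=O)OC[C:9]1=[CH:1][C@H:8]([CH2:13][CH:2]=[CH2:6])[C:3](=[O:7])[CH:4]=[CH:11]1`.

As drawn, from left to right, this step is a Claisen-type [3,3]-sigmatropic rearrangement of an allyl vinyl or allyl aryl ether, sulfide or amine.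

Read the bonds off the two sides. C8-C13 forms and O7-C6 breaks. C3-O7 rises to a double bond, C6-C2 rises to a double bond, and C2-C13 drops to a single bond.

What would you guess from the structures alone? One would expect a single concerted event, with one stage, one transition state and no intermediate. The forecaster reasoned that the cost would lie mainly in the ring's lost stabilization as C8 turns tetrahedral. It expected the new carbonyl at C3 and O7 to repay that only in part. The forecaster reasoned that the group on C9 should alter the barrier very little. The forecaster argued that the oxygen lone pair would push on O7-C6 and that the departing allyl unit would be stabilized. It expected O7-C6 to change before C8-C13, since a new bond at a ring carbon should cost the ring's stabilization early. The forecaster concluded that a product less stable than in aliphatic cases should put the transition state central.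

Now walk along the path with me. What follows is electronic energy at B3LYP-D3(BJ)/def2-SVP in the gas phase wherever nothing else is named, with each barrier counted from the minimum at the reactant end of the path. The bond orders are of Wiberg's kind, in the IAO basis.

Keep your eye on O7-C6 and C8-C13: at 26% of the stretch of the path in which the bonds change the electronic energy at B3LYP-D3(BJ)/def2-SVP in the gas phase is 25.9 kcal/mol above the minimum at the reactant end of the path, with C8-C13 at 2.47 Å (bond order 0.12), O7-C6 at 1.80 Å (0.64).

Where does the transition state lie? The transition state lies at 53% of the stretch of the path in which the bonds change.

The climb to that saddle point comes to a barrier of 39.0 kcal/mol in electronic energy above the minimum at the reactant end of the path at ωB97M-V/def2-TZVP//B3LYP-D3(BJ)/def2-SVP in the gas phase. Beside it stands a barrier of 33.4 kcal/mol in electronic energy above the minimum at the reactant end of the path at B3LYP-D3(BJ)/def2-SVP in the gas phase. The blind forecast of 33.0 kcal/mol for the barrier in electronic energy above the minimum at the reactant end of the path at B3LYP-D3(BJ)/def2-SVP in the gas phase came out 0.4 kcal/mol too low, which counts as a hit.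

And its place among the bond changes? The blind forecast that the transition state would be central holds: the two forming and breaking bonds have made 54% of their change in bond order at the transition state, on average: by that measure (under 40% early, over 60% late) it is central; where it lies on the way, in per cent of the stretch, is another measure.

Do O7-C6 and C8-C13 change together or one after the other? O7-C6 is half changed at 38% of the stretch of the path in which the bonds change, and C8-C13 is half changed at 62% of that stretch. The blind forecast that O7-C6 would change before C8-C13 along the path holds: along the path O7-C6 changes before C8-C13.

As for the number of stages, the forecast that the path would run in one stage holds: the path has a single stage.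

Look again at C8-C13 and O7-C6: at 100% of the stretch of the path in which the bonds change the electronic energy at B3LYP-D3(BJ)/def2-SVP in the gas phase is 18.5 kcal/mol above the minimum at the reactant end of the path, with C8-C13 at 1.63 Å (bond order 0.87), O7-C6 at 2.55 Å (0.03).

At 100% of that stretch the path is not yet at its end: the energy there lies 6.5 kcal/mol above the minimum at the product end of the path. The step carries a 12.0 kcal/mol reaction energy in electronic energy between the minima at the two ends of the path at B3LYP-D3(BJ)/def2-SVP in the gas phase.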